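How high is the barrier when a hydroxy imine and a butene combine?

Start with the drawing, `O/[N:4]=[CH:5]/O.C/[CH:1]=[CH:9]\C>>C[CH:1]1[CH:9](C)[N:4](O)[CH:5]1O`. In `O/[CH:5]=[N:4]/O` the double bond joins C5 and N4; C5 bears a hydroxyl group and one hydrogen, N4 bears a hydroxyl group, and the two hydroxyl groups are drawn trans across that double bond. In `C/[CH:1]=[CH:9]\C` the double bond joins C1 and C9; each of these carbons bears one methyl group and one hydrogen, and the two methyl groups are drawn cis. Both molecules are neutral as drawn, and both are open chains.

A class here gathers steps in which the same bonds change; in this step a carbon-carbon bond forms, a carbon-nitrogen bond forms, a carbon-carbon double bond becomes a single bond and a carbon-nitrogen double bond becomes a single bond; its fellow members are steps that start from two molecules, from a public data set, recomputed here. The class takes in which changing bonds share an atom and leaves out all else in a structure; in size the members go up to 10 non-hydrogen atoms.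

The labels pair the atoms: C1 with C5, and C9 with N4. C1-C5 forms as the new carbon-carbon bond, and it links a butene carbon to the carbon that bears a hydroxyl group. C9-N4 forms as the new carbon-nitrogen bond, and it links the other butene carbon to the nitrogen. C9-C1 drops to a single bond, and C5-N4 drops to a single bond. What is new in `C[CH:1]1[CH:9](C)[N:4](O)[CH:5]1O` is a four-membered ring of three carbons and one nitrogen, in which N4 now bears C9 beside its hydroxyl group and C5 now bears C1 beside its own.

Measured from the separated molecules, the two barriers share one level, B3LYP-D3(BJ)/def2-SVP, which also gave geometries and harmonic frequencies; each gas counts as ideal, 1 atm, 298.15 K; in this class two molecules meet at the saddle point. To the electronic barrier are added the changes in zero-point energy and thermal enthalpy and the entropy term, which is minus the temperature times the change in entropy. +11.3 kcal/mol: that is the correction of this step, whose barrier is 62.4 kcal/mol in electronic energy and 73.7 kcal/mol in free energy. The entropy term alone comes to +12.1 kcal/mol: at the saddle point two molecules move as one unit, and free motion has turned into vibration. Over 82 counted steps of the class: a median correction of +13.4 kcal/mol, +12.1 kcal/mol to +14.4 kcal/mol for four in five; this step's correction lies under that range. A margin of 1.3 kcal/mol around the electronic barrier plus 13.4 kcal/mol took in at least four in five of these steps: keep it for a further step. 62.4 kcal/mol plus 13.4 kcal/mol makes 75.8 kcal/mol; computed: 73.7 kcal/mol; the gap, 2.1 kcal/mol, lies outside the margin.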